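Before any number is trusted, what do the structures themselves say? In `FC(F)c1c[cH:11][cH:4][cH:6][c:3]1[O:5][CH2:8][CH:10]=[CH2:1]` the oxygen O5 sits on ring carbon C3 and carries an allyl chain, C8 then C10 then the terminal methylene C1. One neighbour of C3 in the benzene ring bears the difluoromethyl group; the other neighbour, C6, bears only a hydrogen. In the product `FC(F)C1=C[CH:11]=[CH:4][C@H:6]([CH2:1][CH:10]=[CH2:8])[C:3]1=[O:5]` the allyl chain hangs from C6 through C1, and O5 is a carbonyl oxygen on C3.

Which bonds must change to get there? C6-C1 forms and O5-C8 breaks. C3-O5 rises to a double bond, and C8-C10 rises to a double bond, while C10-C1 drops to a single bond. The benzene ring of the reactant is drawn in the product as a cyclohexadienone, with C6 now carrying four single bonds. At the saddle point six of the labelled atoms form a ring, in a boat shape, and a bond that changes lies outside that ring.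

What has to be fixed before an energy means anything? The convention: the level is B3LYP-D3(BJ)/def2-SVP in the gas phase and the energies are given in electronic energy, unless something else is named; a barrier is counted from the reactant at its lowest located minimum. The saddle point and the minima on both sides were optimised there, and every other level is a single point on those geometries.

How high is the climb at the geometry's own level? The optimised structures yield a barrier in electronic energy above the reactant at its lowest located minimum at B3LYP-D3(BJ)/def2-SVP in the gas phase that comes to 36.0 kcal/mol. And where does the product lie? The calculation finds a reaction energy in electronic energy between the separate, relaxed molecules of the two sides at B3LYP-D3(BJ)/def2-SVP in the gas phase that comes to 11.2 kcal/mol.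

What does a paper quoting another level print for this saddle point? Take the level without the dispersion term, in its own basis set: it has a barrier in electronic energy above the reactant at its lowest located minimum at B3LYP/6-31G(d)//B3LYP-D3(BJ)/def2-SVP in the gas phase that comes to 37.6 kcal/mol. As for the difference, set against B3LYP-D3(BJ)/def2-SVP, B3LYP/6-31G(d)//B3LYP-D3(BJ)/def2-SVP raises the barrier, counted from the reactant at its lowest located minimum, by 1.6 kcal/mol, both in electronic energy in the gas phase. The product side comes with a reaction energy in electronic energy between the separate, relaxed molecules of the two sides at B3LYP/6-31G(d)//B3LYP-D3(BJ)/def2-SVP in the gas phase that comes to 11.4 kcal/mol.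

What of the triple-zeta basis set? Here the single points deliver a barrier in electronic energy above the reactant at its lowest located minimum at B3LYP-D3(BJ)/def2-TZVP//B3LYP-D3(BJ)/def2-SVP in the gas phase that comes to 33.6 kcal/mol, and for the product side a reaction energy in electronic energy between the separate, relaxed molecules of the two sides at B3LYP-D3(BJ)/def2-TZVP//B3LYP-D3(BJ)/def2-SVP in the gas phase that comes to 9.7 kcal/mol. Held beside the geometry's own level, set against B3LYP-D3(BJ)/def2-SVP, B3LYP-D3(BJ)/def2-TZVP//B3LYP-D3(BJ)/def2-SVP lowers the barrier, counted from the reactant at its lowest located minimum, by 2.3 kcal/mol, both in electronic energy in the gas phase.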